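Notes on two reactions: `C[Si](C)(C)CC[c:6]1[n:2][n:1][n:5](C)[n:4]1>>C[Si](C)(C)CC[C:6]#[N+:4][N-:5]C.[N:1]#[N:2]` and `CCCC[c:6]1[n:2][n:1][n:5](C)[n:4]1>>CCCC[C:6]#[N+:4][N-:5]C.[N:2]#[N:1]`.

The pair shown is made of two reactions of a single class: each time, from left to right as drawn, a loss of dinitrogen from a 2-substituted tetrazole to a nitrile imine.

One thing differs between the two structures: the propyl member carries a propyl group where the (trimethylsilyl)methyl member carries a (trimethylsilyl)methyl group. Left-hand side, in each reaction: one neutral molecule, a five-membered ring of C6, N2, N1, N5 and N4, with a methyl group on N5 and a side chain on C6. Right-hand side: two separate molecules. One is dinitrogen, made of N1 and N2. The other is an open chain in which N4 carries a formal positive charge and N5 a formal negative charge. Gone are C6-N2 and N5-N1, and with them the ring. The right-hand side joins no new pair of atoms; what it has that the left-hand side lacks is a triple bond in C6-N4 and a triple bond in N1-N2. Now the place of the changed group. On the left-hand side it is bonded to a methylene carbon, and that methylene carbon is bonded to C6, so one carbon stands between the group and C6, an atom whose bonds change. On the right-hand side the same methylene carbon stands between the group and C6 of the open chain.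

Reactants and products keep the structures optimised at B3LYP-D3(BJ)/def2-SVP, at whichever level their energy is computed; two reaction energies within 1.0 kcal/mol of each other are too close to call; otherwise the more negative one is named as the lower; a reaction energy is, for both members, the difference between the separate, relaxed molecules of the two sides, left-hand side subtracted from right-hand side; what is compared throughout is the electronic reaction energy in the gas phase.

For the reaction energy at B3LYP-D3(BJ)/def2-SVP the calculation returns 29.5 kcal/mol for the (trimethylsilyl)methyl member and 27.4 kcal/mol for the propyl member, so that the propyl member lies 2.1 kcal/mol lower.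

The (trimethylsilyl)methyl member has a reaction energy of 29.6 kcal/mol at ωB97M-V/def2-TZVP, the propyl member one of 28.0 kcal/mol; the two differ by 1.6 kcal/mol, with the propyl member the lower.

Run the propyl member's reaction forwards and the (trimethylsilyl)methyl member's backwards, on paper: the energy of that exchange is the propyl member's reaction energy less the (trimethylsilyl)methyl member's.

Putting ωB97M-V/def2-TZVP in place of B3LYP-D3(BJ)/def2-SVP shifts the (trimethylsilyl)methyl member's reaction energy by +0.1 kcal/mol and the propyl member's by +0.6 kcal/mol: the difference goes from -2.1 kcal/mol to -1.6 kcal/mol, a change of 0.5 kcal/mol.

In this class, where 46 pairs of 46 reactions are counted, by size, reaction energies shift by 0.7 kcal/mol in the median and differences change by 0.6 kcal/mol; eight in ten differences change by no more than 1.1 kcal/mol; a lower member can be named at B3LYP-D3(BJ)/def2-SVP in 29 pairs: at ωB97M-V/def2-TZVP the same member is lower in 23, the other in none, and the call is too close in 6; this pair is one of the pairs counted for the class.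

For a pair of the class that was not counted, carry the difference at B3LYP-D3(BJ)/def2-SVP over unchanged; eight times out of ten the difference at ωB97M-V/def2-TZVP lies within 1.1 kcal/mol of that; of the 29 ranked pairs the ranking survives in 23; a difference changes by 0.6 kcal/mol in the median, a reaction energy on its own shifts by 0.7 kcal/mol: more, though not twice as much; what is measured is the change of level, not the error of either level.

This pair: a change of 0.5 kcal/mol in the difference, within the 1.1 kcal/mol that covers eight pairs in ten; at B3LYP-D3(BJ)/def2-SVP as at ωB97M-V/def2-TZVP, the lower reaction energy belongs to the propyl member.

How often such an estimate holds was counted on some computed cases of the class; for further cases it may hold less often.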